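The forecaster had the drawn structures in front of it, together with the bonds that change, the level and the medium, and it had no number from the calculation. It could see atoms and their connections, and it could see neither an energy nor a distance. The step it faced is `c1ccc([N-:3][N+:1]#[CH:4])cc1.O=C[CH:5]=[CH2:9]>>O=C[C@H:5]1[CH:4]=[N:1][N:3](c2ccccc2)[CH2:9]1`. The step drawn here, read from left to right, is a 1,3-dipolar cycloaddition of a nitrile imine to an alkene. Partner A is `[CH:4]#[N+:1][N-:3]c1ccccc1`, which bears N1, N3 and C4, and partner B is `[CH2:9]=[CH:5]C=O`, which bears C5 and C9. What can anyone read off this drawing? C4 must bond to C5, and N3 must bond to C9. The product carries a five-membered ring, with the formyl group on C5 and the phenyl group on N3.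

What can be reasoned from that alone? The forecaster reasoned that the frontier orbitals of the two partners would lie close together, and that this should keep the climb within easy reach. It thought that the formyl group would make C9 the more electrophilic carbon of the alkene. It also thought that C4 would be the nucleophilic end of the dipole. The drawn pairing joins C4 to C5, and the forecaster judged that this imperfect electronic match would add something to the barrier. The forecaster argued that the strongly exothermic ring closure would pull the transition state toward the reactants, so that it should be early. Both forming distances were expected to remain long at that point. The forecaster reasoned that C4 would be the better donor and that the phenyl group on N3 would leave that nitrogen less ready to bond. It expected the C4-C5 distance to be the shorter of the two for that reason.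

Each of these claims needs its own number, and the terms of the numbers have to be fixed before any of them is read. Here, unless the sentence names something else, read every energy as enthalpy at ωB97M-V/def2-TZVP on geometries from B3LYP-D3(BJ)/def2-SVP in the gas phase and every barrier as measured from the separated molecules. Is there one event on the way to the product, or are there several? The path has a single stage, and its saddle point has a single imaginary frequency of 328i cm-1.

How high is the climb to that point? One figure for it is a barrier of 2.7 kcal/mol at B3LYP-D3(BJ)/def2-TZVP//B3LYP-D3(BJ)/def2-SVP in the gas phase, in enthalpy, above the separated molecules. A second figure is a barrier of 3.8 kcal/mol at ωB97M-V/def2-TZVP//B3LYP-D3(BJ)/def2-SVP in the gas phase, in enthalpy, above the separated molecules, and the blind forecast of 12.5 kcal/mol for the barrier in enthalpy above the separated molecules at ωB97M-V/def2-TZVP//B3LYP-D3(BJ)/def2-SVP in the gas phase was 8.7 kcal/mol too high. What lies at the far end of the path? The step comes with a reaction energy of -60.9 kcal/mol at ωB97M-V/def2-TZVP//B3LYP-D3(BJ)/def2-SVP in the gas phase, in enthalpy, between the separate, relaxed molecules of the two sides.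

What does it cost each partner to take up the geometry of the saddle point? The electronic distortion energy of partner A at B3LYP-D3(BJ)/def2-SVP in the gas phase, 10.7 kcal/mol, is larger than that of partner B, 2.7 kcal/mol. Against that cost stands an electronic interaction energy of -13.2 kcal/mol between the two distorted partners at the transition state at B3LYP-D3(BJ)/def2-SVP in the gas phase.

Now the distances, one at a time, since each was given its own figure. The optimised structure has C4-C5 at 2.35 Å at the transition state. The forecast of 2.20 Å for C4-C5 was 0.15 Å too short, which counts as a hit. The second new bond stands at N3-C9 at 2.33 Å. The forecast of 2.45 Å for N3-C9 was 0.12 Å too long, which counts as a hit. For scale, the finished bonds have C4-C5 at 1.53 Å at the product end of the path and N3-C9 at 1.47 Å.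

A distance says nothing directly about how much bonding has taken place, so a second measure is needed. Bond orders are Wiberg bond orders in the IAO basis and charges are IAO charges, at B3LYP-D3(BJ)/def2-SVP. The two new bonds carry a bond order of 0.22 for C4-C5 at the transition state and a bond order of 0.24 for N3-C9. Inside the partners the saddle point holds a bond order of 2.15 for C4-N1, a bond order of 1.62 for C5-C9 and a bond order of 1.41 for N1-N3. How do the two new bonds compare with each other? N3-C9 and C4-C5 are about equally far along at the transition state, with a synchronicity of 0.96 at the transition state. And how much of the whole change has happened by then? The two forming bonds have made 23% of their change in bond order on average at the transition state. The blind forecast that the transition state would be early holds: the saddle point is early.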